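Which groups sit on the reacting atoms, and which sit next to them? Read them off the drawing: `O=[S@:3]1[CH2:4][C:6](c2ccoc2)=[CH:1][CH2:2][O:5]1>>O=[S:3]=[O:5].c1cc([C:6](=[CH2:4])[CH:1]=[CH2:2])co1`. The step drawn here, read from left to right, is a retro-hetero-Diels-Alder loss of sulfur dioxide from a sultine to a diene.

Start with the reactant, `O=[S@:3]1[CH2:4][C:6](c2ccoc2)=[CH:1][CH2:2][O:5]1`. As drawn, you have a ring of six atoms, and you can walk round it: S3, C4, C6, C1, C2, O5, and back to S3. What does S3 carry? It has three neighbours: C4, O5 and an oxygen outside the ring, joined by a double bond. The drawing also fixes the configuration at this sulfur. C4 is a methylene group between S3 and C6, and C2 is a second methylene group, between C1 and O5. C1 carries one hydrogen and shares a double bond with C6. And C6? It is the only ring carbon with a substituent other than hydrogen: a furan ring, joined through a carbon that is not bonded to the furan oxygen.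

Which bonds are lost? Two bonds break, C4-S3 and C2-O5. What happens to the others? O5-S3 rises to a double bond, C4-C6 rises to a double bond, C1-C2 rises to a double bond, and C6-C1 drops to a single bond. At the saddle point, the reacting atoms form a ring of six atoms, and its shape is endo.

What is new on the product side? S3 now bears two doubly bonded oxygens, O5 being one of them, in `O=S=O`. The carbons C4, C6, C1 and C2 form the open chain of the diene `[CH2:2]=[CH:1][C:6](=[CH2:4])c1ccoc1`, with methylene ends at C4 and C2 and the furan ring on C6.

Counted from the reactant at its lowest located minimum: electronic energies, gas phase, geometries from B3LYP-D3(BJ)/def2-SVP throughout. +3.5 kcal/mol: by so much this step's barrier moves from B3LYP-D3(BJ)/def2-SVP, 20.3 kcal/mol, to ωB97M-V/def2-TZVP, 23.8 kcal/mol. Of its class 82 steps are computed alike: for them that move has a median of +5.3 kcal/mol, and eight of ten lie between +3.5 kcal/mol and +8.0 kcal/mol: this step lies at the lower edge of that span. Add the class's median to a barrier at B3LYP-D3(BJ)/def2-SVP: in eight of ten or more of these steps the sum lay within 2.7 kcal/mol of the barrier at ωB97M-V/def2-TZVP; on a next step of the class allow for as much. On this step itself 20.3 kcal/mol with the median added gives 25.6 kcal/mol, 1.8 kcal/mol from the 23.8 kcal/mol at ωB97M-V/def2-TZVP: within that allowance; with nothing added the two barriers lie 3.5 kcal/mol apart; this step is one of the 82 steps counted.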